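One starting structure, `C[C:1]1(C)[C:3](=O)[O:5][C@@H:4]1C(F)(F)F`, and two ways to take it apart. The ring holds four atoms: C1, C3, O5 and C4. C1 carries two methyl groups, C3 is the carbonyl carbon, and C4 carries a hydrogen and the trifluoromethyl group. A ring of four atoms has two pairs of opposite bonds, and each path cuts one pair.

One path, the loss of a ketene, runs `C[C:1]1(C)[C:3](=O)[O:5][C@@H:4]1C(F)(F)F>>C[C:1](C)=[C:3]=O.FC(F)(F)[CH:4]=[O:5]`. C1-C4 breaks and O5-C3 breaks, while C1-C3 rises to a double bond and C4-O5 rises to a double bond. The products are `CC(C)=C=O` and `O=CC(F)(F)F`.

The other path, the loss of carbon dioxide, runs `C[C:1]1(C)[C:3](=O)[O:5][C@H:4]1C(F)(F)F>>C[C:1](C)=[CH:4]C(F)(F)F.O=[C:3]=[O:5]`. Its reactant is drawn as the mirror image of the one above, but either enantiomer can take either path. Here the other pair goes: C1-C3 breaks and C4-O5 breaks, while C1-C4 rises to a double bond and O5-C3 rises to a double bond. The products are `CC(C)=CC(F)(F)F` and `O=C=O`. Each bond that one path breaks is a bond that the other path keeps as a double bond.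

The drawing ends there, and everything else has to be asked. One term needs fixing for what comes next: by bond order is meant the Wiberg bond order in the IAO basis, at B3LYP-D3(BJ)/def2-SVP. How stretched are the breaking bonds at each transition state? How far have they come? How high is each barrier, counted from the same reactant? And within each path, which breaking bond has gone further?

Take the loss of a ketene path. The optimised saddle point has C1-C4 at 1.95 Å and O5-C3 at 2.22 Å at the transition state of the loss of a ketene path. Lengths alone leave the progress of the bonds open, and here the bond orders answer: on average the two breaking bonds stand at 66% of their change in bond order.

Before any height can be read, its terms must be stated. The level is ωB97M-V/def2-TZVP//B3LYP-D3(BJ)/def2-SVP in the gas phase and the energies are given in electronic energy, unless something else is named; a barrier is counted from the reactant at its lowest located minimum. This transition state comes with a barrier on the loss of a ketene path of 58.7 kcal/mol in electronic energy above the reactant at its lowest located minimum at B3LYP-D3(BJ)/def2-SVP in the gas phase.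

Now the same questions for the loss of carbon dioxide path. Its saddle point has C1-C3 at 1.84 Å and C4-O5 at 2.06 Å at the transition state of the loss of carbon dioxide path. As for the progress of these bonds, on average the two breaking bonds stand at 60% of their change in bond order. For the height of this transition state, the calculation finds a barrier on the loss of carbon dioxide path of 44.1 kcal/mol in electronic energy above the reactant at its lowest located minimum at B3LYP-D3(BJ)/def2-SVP in the gas phase.

With both paths followed to their saddle points, the verdict on the two can be stated. The loss of carbon dioxide path is favoured over the loss of a ketene path, of the paths computed. In numbers, going from the loss of a ketene path to the loss of carbon dioxide path lowers the barrier in electronic energy above the reactant at its lowest located minimum at ωB97M-V/def2-TZVP//B3LYP-D3(BJ)/def2-SVP in the gas phase by 12.0 kcal/mol, from 61.1 kcal/mol to 49.1 kcal/mol.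

A gap in energy still has to be set beside the structures. Do the two transition states stand at different points in the breaking of their bonds? The mean share of their change in bond order that the two breaking bonds have made at the transition state of the loss of a ketene path, 66%, is larger than that at the transition state of the loss of carbon dioxide path, 60%. And how evenly is the change shared between the two breaking bonds of each path? The synchronicity at the transition state of the loss of a ketene path, 0.78, and that at the transition state of the loss of carbon dioxide path, 0.79, are about the same.

A mean leaves open which bond of each pair has gone further, and that has to be checked path by path. At the transition state of the loss of a ketene path, O5-C3 is further along than C1-C4, and C4-O5 is further along than C1-C3 at the transition state of the loss of carbon dioxide path. The two bonds just named share one atom, O5.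

Where between reactant and products do the saddle points stand? The transition state is late in both paths.

One question remains: how do the two product sides stand against the reactant? The reaction energy in electronic energy between the separate, relaxed molecules of the two sides at ωB97M-V/def2-TZVP//B3LYP-D3(BJ)/def2-SVP in the gas phase on the loss of a ketene path, 42.2 kcal/mol, is higher than that on the loss of carbon dioxide path, -12.1 kcal/mol.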